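The question: what barrier and what lengths of the two changing bonds belong to the step `C1CCC[C@@H]([C@@](O)(C1)C#Cc1ccccc1)[N:7](CCC[CH2:5][Br:8])Cc1ccccc1>>[CH2:5]1CCC[N+:7]1(Cc1ccccc1)[C@H]1CCCCC[C@]1(C#Cc1ccccc1)O.[Br-:8]`?

On seeing these structures the forecaster thought that N7 would attack C5 at the end of its own four-carbon arm and expel bromide. The forecaster reasoned that the closure would turn two neutral groups into a cation and an anion within one molecule. It argued that this charge separation in the gas phase should make the step slow and the transition state late. It expected C5-Br8 to be stretched beyond its usual length and the new bond N7-C5 to be fairly advanced in such a transition state. The forecaster thought that the tether would do little for the electronic energy. It reasoned, mistakenly, that a ring of five atoms could not allow a linear approach (with the bromine outside the ring, a nearly linear one is possible), and it expected this supposed bending to add some cost. The forecaster judged that the benzyl group and the secondary ring carbon on nitrogen would raise the barrier a little. It also thought that these substituents would make the nitrogen a reasonably good donor. It expected the neighbouring hydroxyl group to ease the loss of bromide through a weak contact with the departing bromine, and it thought the phenyl rings could give some further stabilization. The forecaster reasoned that the supposed ring geometry and the groups on nitrogen would keep N7-C5 slightly longer than in a linear, unconstrained late transition state. It concluded with one figure for the barrier and one for each changing bond.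

The drawing shows a displacement of bromide by an amine of the same chain, which closes a ring. Both energies and geometries rest on a neural network potential, OrbMol v2. Counting starts at the reactant-side minimum, in gas-phase electronic energy.

Now the height of the climb. The calculation returns a barrier of 26.9 kcal/mol. The blind forecast of 24.0 kcal/mol for the barrier came out 2.9 kcal/mol too low. Next comes a reaction energy of 4.2 kcal/mol, between the minima at either end, with the products still together as an ion pair. The barrier is that of a single initial conformer.

Now the geometry. Bond orders are Wiberg values, computed with GFN2-xTB. The saddle point has an N7-C5 bond order of 0.33 in the transition state and a C5-Br8 bond order of 0.54. These bond orders put the transition state earlier than the forecaster expected.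

Take C5-Br8: the reactant shows C5-Br8 at 1.96 Å at the path's reactant end, and the saddle point shows C5-Br8 at 2.54 Å in the transition state. The forecast of 2.60 Å for C5-Br8 was 0.06 Å too long.

The product holds N7-C5 at 1.53 Å at the end of the path, and the saddle point has N7-C5 measuring 2.08 Å in the transition state. The forecast of 2.05 Å for N7-C5 ended up 0.03 Å too short. The potential was fitted to ωB97M-V with def2-TZVPD. The reaction energy is uphill only because nothing solvates the ions in the gas phase: in a polar solvent such a ring closure runs downhill, to the ammonium salt.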